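The phenyl member is drawn as `C[C:2](=O)[O:4]/[CH:7]=[N:5]/c1ccccc1>>C[C:2](=O)[N:5](c1ccccc1)[CH:7]=[O:4]`, the benzyl member as `C[C:2](=O)[O:4]/[CH:7]=[N:5]/Cc1ccccc1>>C[C:2](=O)[N:5](Cc1ccccc1)[CH:7]=[O:4]`. The two reactions shown share their class: either one, taken from left to right as drawn, is a Mumm rearrangement.

The two reactions differ in one group, the one on N5: a phenyl group in the phenyl member, a benzyl group in the benzyl member. The left-hand side of each reaction holds one molecule, in which an acetyl group is bonded through its carbonyl carbon C2 to O4; O4 is bonded to C7, which bears one hydrogen and a double bond to N5. The right-hand side also holds one molecule, in which N5 carries the acetyl group, the varied group and C7, now a formyl carbon. In both members the N5-C2 bond is new on the right-hand side, and the O4-C2 bond is gone. C7-O4 rises to a double bond, and C7-N5 drops to a single bond. N5 is an atom whose bonds change, and the varied group is attached to it on both sides. In the phenyl member a ring carbon is bonded directly to N5. In the benzyl member a methylene carbon is bonded to N5, and the ring is attached to that methylene carbon.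

The same structures, those optimised at B3LYP-D3(BJ)/def2-SVP, are used at both levels; a reaction energy is, for both members, the difference between the reactant and the product, each at its lowest located minimum, left-hand side subtracted from right-hand side; neither the kind of energy nor the medium changes: each number is an electronic reaction energy in the gas phase; reaction energies are ranked with their signs, the more negative being the lower, and not ranked at 1.0 kcal/mol or less apart. At M06-2X/def2-TZVP, -15.0 kcal/mol is computed as the reaction energy of the phenyl member, -16.1 kcal/mol as that of the benzyl member: the benzyl member is lower in reaction energy by 1.1 kcal/mol. The phenyl member's reaction energy at ωB97M-V/def2-TZVP amounts to -16.4 kcal/mol, the benzyl member's to -16.7 kcal/mol; the two differ by 0.3 kcal/mol: too close to call. On paper, the benzyl member's reaction forwards and the phenyl member's backwards add up to an exchange, whose energy is the benzyl member's reaction energy less the phenyl member's. On going from M06-2X/def2-TZVP to ωB97M-V/def2-TZVP the reaction energy of the phenyl member shifts by -1.4 kcal/mol, the one of the benzyl member by -0.6 kcal/mol; the difference was -1.1 kcal/mol and becomes -0.3 kcal/mol: a change of 0.8 kcal/mol. For 141 counted pairs from 117 reactions of the class, a pair's difference changes by a median of 0.2 kcal/mol, against 0.3 kcal/mol for a reaction energy alone, both as sizes; in eight pairs out of ten the change is 0.9 kcal/mol or less; ranking is possible at M06-2X/def2-TZVP for 108 pairs: at ωB97M-V/def2-TZVP the ranking comes out the same in 105, opposite in none, too close to call in 3; this pair was itself counted for the class. Given a further pair from this class, estimate the difference at ωB97M-V/def2-TZVP by the one at M06-2X/def2-TZVP; eight times out of ten the two lie within 0.9 kcal/mol; the lower member stays the lower in 105 of 108 pairs that can be ranked; single reaction energies are shifted more, but less than twice as much: 0.3 kcal/mol against 0.2 kcal/mol in the median; the 0.9 kcal/mol reflects how the differences scatter, not how accurate either level is. This pair's own difference changes by 0.8 kcal/mol between the two settings, within the rule's 0.9 kcal/mol; and a ranking is possible at M06-2X/def2-TZVP (the benzyl member lower) but not at ωB97M-V/def2-TZVP.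

How often such an estimate holds was counted on some computed cases of the class; for further cases it may hold less often.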